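`C[C:6](=[CH2:5])[CH-:4][N+:9](c1ccc(Br)cc1)=[CH2:8]`

You have a para-bromophenyl group on N9 and a methyl group on C6, and each of these atoms stands right next to a methylene carbon at one end of the chain: `C[C:6](=[CH2:5])[CH-:4][N+:9](c1ccc(Br)cc1)=[CH2:8]>>C[C:6]1=[CH:4][N:9](c2ccc(Br)cc2)[CH2:8][CH2:5]1`.

As drawn, from left to right, this step is a 1,5-electrocyclisation of a C-vinyl azomethine ylide.

Which atoms are the ends of that chain? They are C5 and C8, and each bears two hydrogens. Between them run C6, C4 and N9. C4 bears one hydrogen and the formal negative charge, and N9 bears the formal positive charge, with a double bond to C8. C6 has its double bond to C5.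

What has to change? C8-C5 forms, and this new bond closes the ring. C4-C6 rises to a double bond, while N9-C8 drops to a single bond and C6-C5 drops to a single bond.

What is new in the product? You now have a five-membered ring with one nitrogen in it. N9 and C4 are now neutral, and C5 and C8 stand side by side as ring methylene groups.

Counted from the reactant at its lowest located minimum: electronic energies, gas phase, geometries from B3LYP-D3(BJ)/def2-SVP throughout. This step's barrier reads 9.1 kcal/mol at M06-2X/def2-TZVP and 8.1 kcal/mol at ωB97M-V/def2-TZVP, a move by -1.0 kcal/mol. Over 102 steps of the class, computed alike, that change has a median of -1.6 kcal/mol; its middle eight tenths run from -2.4 kcal/mol to -1.2 kcal/mol: this step lies over the upper end of that span. For a next step of this class computed alike, add the class's median to its barrier at M06-2X/def2-TZVP and allow 0.8 kcal/mol either way for the barrier at ωB97M-V/def2-TZVP: in the class itself that held for eight of ten or more of the steps. This step's own barriers, 9.1 kcal/mol at M06-2X/def2-TZVP and 8.1 kcal/mol at ωB97M-V/def2-TZVP, differ by 1.0 kcal/mol; with the median added the sum reads 7.5 kcal/mol and misses by 0.6 kcal/mol: within the allowance; the allowance is the greater distance from the median to an end of the span, so a step past the end nearer the median may still lie within it. This step is one of the 102 steps counted.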